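Question: for the addition of `C/C=C(/C)N` to `CNC=O` giving `CNC(C)(N)C(C)C=O`, what would a reader of the structures forecast for the barrier, for the changing bonds and for the look of the transition state, and what does the calculation give?

The forecaster could see the drawn structures, the list of bonds that change, and the method and medium that were to be used. It could see no energy, no length and no bond order. The labelled reaction is `C/[CH:9]=[C:5](/C)N.C[NH:8][CH:7]=O>>C[CH:9]([CH:7]=O)[C:5](C)(N)[NH:8]C`. Read off the drawing, C7-C9 forms, N8-C5 forms and N8-C7 breaks, while C5-C9 drops to a single bond. C9 and C5 are the two carbons of the double bond in one reactant, and C5 also bears an amino group and a methyl group. C7 is the formyl carbon of the other reactant and N8 is the nitrogen bonded to it, which carries a methyl group. The product is one molecule. The reacting atoms C7, C9, C5 and N8 form a ring of four atoms at the transition state.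

The forecaster reasoned that C9 would act as the nucleophilic carbon toward C7. It thought that C5 would take up positive character, supported by its amino group, and that C5 would then accept N8. To the forecaster this matched polarity should help the step. The forecaster argued that three things would nevertheless make the step costly: the stabilisation of the amide bond would be given up, the formyl carbon would be a weak electrophile, and a four-centre arrangement would offer poor overlap. It expected the barrier to be that of a four-centre insertion, reduced somewhat by the polarity and by attraction between the two partners.

On geometry, the forecaster pictured C9 adding to C7 so that C7 would become tetrahedral-like. It therefore expected C7-C9 to be largely made at the saddle point. The forecaster thought that N8-C7 should be clearly stretched beyond its amide length as N8 turned toward C5. The forecaster concluded that a transition state with such a carbon-carbon bond and such an amide bond would lie toward the product side.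

The RGD1 data set gives the saddle point and the energies: electronic energies at B3LYP-D3/TZVP in the gas phase, each side as the set optimised it, each molecule on its own. Ours, on the set's geometries, are the bond orders (Wiberg, IAO basis) and the IAO charges, at B3LYP-D3(BJ)/def2-SVP. The set assigned the saddle point to this reaction with a trained classifier, and it reports no path followed from it at a DFT level.

The geometry comes before the energies. The optimised saddle point has C7-C9 measuring 1.65 Å at the transition state. For this carbon-carbon distance, the forecast of 1.60 Å for C7-C9 came out 0.05 Å too short, which counts as a hit. The amide bond is next, and the structure shows N8-C7 measuring 1.58 Å. The forecast of 1.95 Å for N8-C7 came out 0.37 Å too long. The third distance in the ring belongs to the new carbon-nitrogen contact, with N8-C5 measuring 2.18 Å.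

The bond orders describe the same picture in another measure. The analysis yields a C7-C9 bond order of 0.78 and an N8-C7 bond order of 0.79. For the remaining two ring bonds it yields an N8-C5 bond order of 0.27 and a C5-C9 bond order of 1.05. Expressed as shares of each bond's change: C7-C9 stands at 79% of its change in bond order, and N8-C7 stands at 37% of its change in bond order. N8-C5 stands at 27% of its change in bond order. On average the three forming and breaking bonds stand at 48% of their change in bond order. As to where the saddle point stands between the two sides, the blind forecast that the transition state would be late does not hold: the saddle point is central.

Now the energies. Between reactants and product the data set has a 7.3 kcal/mol reaction energy. For the way back there is a reverse barrier of 33.8 kcal/mol above the product. In the forward direction the calculation finds a 41.1 kcal/mol barrier above the separate reactants. The blind forecast of 50.0 kcal/mol for the barrier came out 8.9 kcal/mol too high.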